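`C[Si](C)(C)C[N+:4]([CH-:1][C:8](C)=[CH2:7])=[CH2:9]`

Start with the nitrogen. N4 bears the formal positive charge and has three carbon neighbours: a trimethylsilylmethyl group, the methylene end C9, joined to it by a double bond, and C1. C1 carries one hydrogen and the formal negative charge. Next to C1 stands C8, which bears a methyl group and a double bond to the second methylene end, C7. The two methylene ends, C9 and C7, are the atoms that the drawing connects.

Written out, the step is `C[Si](C)(C)C[N+:4]([CH-:1][C:8](C)=[CH2:7])=[CH2:9]>>C[Si](C)(C)C[N:4]1[CH:1]=[C:8](C)[CH2:7][CH2:9]1`. The step drawn here, read from left to right, is a 1,5-electrocyclisation of a C-vinyl azomethine ylide.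

Now compare the two sides. C9-C7 is the new bond. N4-C9 drops to a single bond. C8-C7 drops to a single bond. C1-C8 rises to a double bond. The formal charges on N4 and C1 are absent from the product. The product contains a five-membered ring, and the trimethylsilylmethyl group stays on its nitrogen.

That much the drawing settles. What it leaves open are questions of number. How high is the saddle point between the two ends? From which starting point is that height counted, and does the count change with it? What happens to the figure when the same geometries are taken to other levels? And where does the step end in energy?

Begin with the height. What follows is electronic energy at ωB97M-V/def2-TZVP on geometries from B3LYP-D3(BJ)/def2-SVP in the gas phase wherever nothing else is named, with each barrier counted from the reactant at its lowest located minimum. The ring closure meets a barrier in electronic energy above the reactant at its lowest located minimum at ωB97M-V/def2-TZVP//B3LYP-D3(BJ)/def2-SVP in the gas phase that comes to 10.6 kcal/mol.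

The start of the count is the next matter. The reactant is one molecule, and the path has a minimum at its reactant end. From that end the calculation yields a barrier in electronic energy above the minimum at the reactant end of the path at ωB97M-V/def2-TZVP//B3LYP-D3(BJ)/def2-SVP in the gas phase that comes to 10.6 kcal/mol.

Now the level. The geometries stay as they are, and the energy at each is taken anew. The barrier in electronic energy above the reactant at its lowest located minimum in the gas phase, always with the saddle point and the minima on both sides as optimised at B3LYP-D3(BJ)/def2-SVP, comes to 11.1 kcal/mol at B3LYP-D3(BJ)/def2-SVP, 11.6 kcal/mol at B3LYP/6-31G(d), 10.9 kcal/mol at PBE0-D3(BJ)/def2-TZVP, 11.5 kcal/mol at ωB97X-D/def2-TZVP and 10.6 kcal/mol at ωB97M-V/def2-TZVP.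

How far does each change of level move the figure? In electronic energy in the gas phase, the change from B3LYP-D3(BJ)/def2-SVP to B3LYP/6-31G(d)//B3LYP-D3(BJ)/def2-SVP moves the barrier, counted from the reactant at its lowest located minimum, by 0.5 kcal/mol, which counts as about the same. Next, in electronic energy in the gas phase, the change from B3LYP-D3(BJ)/def2-SVP to PBE0-D3(BJ)/def2-TZVP//B3LYP-D3(BJ)/def2-SVP moves the barrier, counted from the reactant at its lowest located minimum, by 0.2 kcal/mol, which counts as about the same. Then, in electronic energy in the gas phase, the change from B3LYP-D3(BJ)/def2-SVP to ωB97X-D/def2-TZVP//B3LYP-D3(BJ)/def2-SVP moves the barrier, counted from the reactant at its lowest located minimum, by 0.4 kcal/mol, which counts as about the same.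

That leaves the end of the path. The step shows a -34.2 kcal/mol reaction energy in electronic energy between the minima at the two ends of the path at B3LYP-D3(BJ)/def2-SVP in the gas phase. The path shows a -39.3 kcal/mol reaction energy in electronic energy between the minima at the two ends of the path at ωB97M-V/def2-TZVP//B3LYP-D3(BJ)/def2-SVP in the gas phase.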